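Before anything else, look at which groups sit at the reacting atoms in this step: `CC(C)(C)c1ccc[n:8][c:1]1[N:6]=[N+:2]=[N-:9]>>CC(C)(C)c1ccc[n:8]2[c:1]1[n:6][n:2][n:9]2`. The step drawn here, read from left to right, is an azide-tetrazole ring closure.

What stands on the left? It is a pyridine with two substituents on neighbouring ring carbons. C1 carries the azide group, attached through N6, with N2 as the central nitrogen of that chain and N9 at its open end. N8 is the ring nitrogen bonded to C1, and the ring carbon on the far side of C1 carries a tert-butyl group. What about charges? As drawn, N2 bears a formal positive charge and N9 a formal negative one.

How many molecules do you count on each side? One on the left and one on the right, and the two are isomers. Which bond is gone? The drawing breaks none. Which bond is new? N8-N9 forms, and it joins the ring nitrogen to the open end of the azide chain. What do you see on the right, then? The drawing of the product carries formal charges on none of its atoms. Its two rings share an edge: the six-membered ring of the left side, and a new five-membered ring of four nitrogens and one carbon.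

In this class one molecule becomes another; the two reaction energies told here are taken between the reactant and the product, each at its lowest located minimum, as the product side's energy less the reactant side's; the geometries, the harmonic frequencies and the energies all come from one level, B3LYP-D3(BJ)/def2-SVP in the gas phase. A correction of +1.1 kcal/mol leads from this step's reaction energy of -3.0 kcal/mol in electronic energy to -1.9 kcal/mol with zero-point energy. Zero-point energy is what vibrations hold even at absolute zero; no molecule is gained or lost here, so the correction reflects stiffer or softer vibrations, not more or fewer of them. Taking every class together, over 14,077 computed steps in which one molecule becomes another, none larger than 26 non-hydrogen atoms, the corrections have their median at 0.0 kcal/mol; -0.9 kcal/mol to +1.8 kcal/mol holds four in five; so a step of no known class is estimated by its electronic reaction energy unchanged, with 1.8 kcal/mol as the margin. In this one class 401 steps are counted: median correction +1.0 kcal/mol, four fifths of them between +0.9 kcal/mol and +1.7 kcal/mol; this step's own correction lies inside that range. The class's rule gives a further step's reaction energy with zero-point energy as its electronic reaction energy plus 1.0 kcal/mol, give or take 0.7 kcal/mol (how far that range reaches from its median); a margin here is on the correction alone, not on the reaction energy's own accuracy. This step by the coarser rule: -3.0 kcal/mol unchanged, against -1.9 kcal/mol from the calculation, a gap of 1.1 kcal/mol, inside that rule's margin of 1.8 kcal/mol. Worked with the class's median, -3.0 kcal/mol plus 1.0 kcal/mol comes to -2.0 kcal/mol, 0.1 kcal/mol from the computed -1.9 kcal/mol, inside the class's margin of 0.7 kcal/mol; here the class's rule comes nearer.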